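`CC(C)(C)[C:6]#[N+:5][CH-:2][C:1](C)=[O:8]>>CC(C)(C)[c:6]1[o:8][c:1](C)[cH:2][n:5]1`

`C[C:1](=[O:8])[CH-:2][N+:5]#[C:6]C(F)(F)F>>C[c:1]1[o:8][c:6](C(F)(F)F)[n:5][cH:2]1`

The two reactions drawn here belong to one class: read from left to right, each is a ring closure of a C-acyl nitrile ylide to an oxazole.

The reacting chain of five atoms, O8, C1, C2, N5 and C6, is the same in both reactions. In the tert-butyl member and in the trifluoromethyl member alike, C6 is joined by a triple bond to N5, which carries the formal positive charge. N5 is bonded to C2, a carbon with one hydrogen and the formal negative charge. C2 is bonded to C1, the carbonyl carbon of an acetyl group, which bears a methyl group and the carbonyl oxygen O8. The two ends of the chain meet: C6-O8 forms, and no bond breaks. Each product is a neutral oxazole, with a five-membered ring holding one oxygen and one nitrogen. In the ring drawn with localised bonds, C1-O8 drops to a single bond and C2-C1 rises to a double bond, while C6-N5, triple in the reactant, stands as a double bond. The one group that is changed sits on C6, an atom of the new bond: a tert-butyl group in the tert-butyl member, a trifluoromethyl group in the trifluoromethyl member. In each oxazole, C6 lies between O8 and N5 and carries that group, and C1 carries the methyl group.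

Either member's barrier starts from the reactant at its lowest located minimum; at 1.0 kcal/mol or less a gap counts as too close to call; both levels use one set of geometries, optimised at B3LYP-D3(BJ)/def2-SVP; every barrier below is an electronic energy in the gas phase.

The tert-butyl member's barrier stands at 1.4 kcal/mol and the trifluoromethyl member's at 4.0 kcal/mol at B3LYP-D3(BJ)/def2-SVP: the tert-butyl member has the lower barrier, by 2.6 kcal/mol.

At ωB97M-V/def2-TZVP the barrier is 0.3 kcal/mol for the tert-butyl member and 3.9 kcal/mol for the trifluoromethyl member; the tert-butyl member's is the lower by 3.6 kcal/mol.

Set against B3LYP-D3(BJ)/def2-SVP, ωB97M-V/def2-TZVP moves the tert-butyl member's barrier by -1.1 kcal/mol and the trifluoromethyl member's by -0.1 kcal/mol; with its sign, as the trifluoromethyl member's barrier less the tert-butyl member's, the gap reads +2.6 kcal/mol and then +3.6 kcal/mol: a move of 1.0 kcal/mol.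

Taking the counted pairs of the class together, 38 pairs of 39 reactions, 0.8 kcal/mol is the median size of a barrier's move and 0.7 kcal/mol that of a gap's; eight of ten gaps move by 1.1 kcal/mol or less; of the 22 pairs whose gap is called at B3LYP-D3(BJ)/def2-SVP, the order at ωB97M-V/def2-TZVP is the same in 11, the reverse in none and too close to call in 11; this pair is one of those counted.

Turning to a further pair of the class, the gap at ωB97M-V/def2-TZVP is estimated as the gap at B3LYP-D3(BJ)/def2-SVP, plus or minus 1.1 kcal/mol in eight cases of ten; a barrier by itself moves by 0.8 kcal/mol in the median, more than a gap (0.7 kcal/mol) but less than twice as far; what is counted is what the change of level does to a pair's gap, not the error of either level.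

This pair's gap moves by 1.0 kcal/mol, within the allowance of 1.1 kcal/mol; the order of the two holds, with the tert-butyl member the lower at B3LYP-D3(BJ)/def2-SVP as at ωB97M-V/def2-TZVP.

How often such an estimate holds was counted on some computed cases of the class; for further cases it may hold less often.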